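`CC[C:5]#[N+:7][N-:2]C.C[N:6]=[CH2:3]`

Bonds to make: C5-N6 and N2-C3, two new ones, in `CC[C:5]#[N+:7][N-:2]C.C[N:6]=[CH2:3]>>CC[C:5]1=[N:7][N:2](C)[CH2:3][N:6]1C`. The step drawn here, read from left to right, is a 1,3-dipolar cycloaddition of a nitrile imine to an imine. Nothing is drawn as breaking outright, but C5-N7 is drawn triple on the left and double on the right, and N6-C3 drops to a single bond. On the left, the nitrile imine has an ethyl group on C5, and C5 is triple-bonded to N7, which carries the formal plus charge. N7 is bonded to N2, which carries the formal minus charge and a methyl group. The imine is a methylene end, C3, double-bonded to N6, and N6 has a methyl group. On the right stands one neutral molecule with a ring of five atoms, three nitrogens and two carbons, running C5, N7, N2, C3, N6. Each of N2 and N6 has three single bonds: two in the ring, one to its methyl group.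

Reaction energies are differences between the separate, relaxed molecules of the two sides; the energies are electronic, in the gas phase; one set of geometries, optimised at B3LYP-D3(BJ)/def2-SVP, serves both levels. The reaction energy of this step is -63.6 kcal/mol at B3LYP-D3(BJ)/def2-SVP, -68.1 kcal/mol at ωB97M-V/def2-TZVP: the reaction energy shifts by -4.5 kcal/mol. For this class (49 counted steps), the same change of level shifts the reaction energy by -3.0 kcal/mol in the median, by -4.9 kcal/mol to -1.7 kcal/mol in eight of ten; among those counted, this step lies inside that span. With a further step of this class in hand, take 3.0 kcal/mol off its reaction energy at B3LYP-D3(BJ)/def2-SVP to estimate the one at ωB97M-V/def2-TZVP, usually to within 1.9 kcal/mol, that span's farthest reach from its median; the margin is on the shift between the two levels alone, not on how accurate either level is. Applied to this step, the rule turns -63.6 kcal/mol into -66.6 kcal/mol (less 3.0 kcal/mol); at ωB97M-V/def2-TZVP the calculation gives -68.1 kcal/mol, 1.5 kcal/mol away, inside the margin.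

How often such an estimate holds was counted on some computed cases of the class; for further cases it may hold less often.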